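`Clc1ccc(C[C:9]#[CH:3])cc1.Cl[B:1](Cl)[Cl:2]`

Start with what is drawn, and ask what sits where. The terminal alkyne carbon, C3, carries one hydrogen. The inner alkyne carbon, C9, carries a methylene group, and that methylene links the triple bond to a benzene ring with a chlorine atom para to it. The other molecule has a boron atom, B1, bearing three chlorine atoms, one of them labelled Cl2. The reaction as drawn is `Clc1ccc(C[C:9]#[CH:3])cc1.Cl[B:1](Cl)[Cl:2]>>Clc1ccc(C/[C:9](=[CH:3]/[Cl:2])[B:1](Cl)Cl)cc1`. As drawn, from left to right, this step is a haloboration of an alkyne, boron and the halogen adding to one side over four centres.

What has to change? The two sides answer that by themselves. C9-B1 forms, C3-Cl2 forms, and B1-Cl2 breaks: two bonds form and one breaks. Where does each atom end up? Boron stands on C9, beside the methylene group, and the transferred chlorine stands on C3, beside its hydrogen. C9-C3 is drawn as a double bond in the product. The benzene ring and its chlorine are drawn alike on both sides.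

Before trusting any energy, a sceptic wants to know what stands behind it. The saddle point and the minima on both sides were optimised once, at B3LYP-D3(BJ)/def2-SVP, and each other level here is a single point on those structures. Two things are open. What does going to each other level do to the barrier? And what height does the barrier have at each level?

The level is B3LYP-D3(BJ)/def2-SVP in the gas phase, the energies are given in electronic energy and a barrier is counted from the separated molecules, unless something else is named. Begin the comparison with the shifts: set against B3LYP-D3(BJ)/def2-SVP, B3LYP/def2-SVP//B3LYP-D3(BJ)/def2-SVP raises the barrier, counted from the separated molecules, by 10.4 kcal/mol; both barriers are in electronic energy in the gas phase. Next, set against B3LYP-D3(BJ)/def2-SVP, M06-2X/6-311+G(d,p)//B3LYP-D3(BJ)/def2-SVP raises the barrier, counted from the separated molecules, by 5.1 kcal/mol; both barriers are in electronic energy in the gas phase. The third case is this: set against B3LYP-D3(BJ)/def2-SVP, ωB97M-V/def2-TZVP//B3LYP-D3(BJ)/def2-SVP raises the barrier, counted from the separated molecules, by 5.2 kcal/mol; both barriers are in electronic energy in the gas phase. Two levels remain, and they carry one functional's name on two basis sets. For the first of them, set against B3LYP-D3(BJ)/def2-SVP, ωB97X-D/def2-SVP//B3LYP-D3(BJ)/def2-SVP raises the barrier, counted from the separated molecules, by 3.1 kcal/mol; both barriers are in electronic energy in the gas phase. For the second, set against B3LYP-D3(BJ)/def2-SVP, ωB97X-D/def2-TZVP//B3LYP-D3(BJ)/def2-SVP raises the barrier, counted from the separated molecules, by 7.6 kcal/mol; both barriers are in electronic energy in the gas phase.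

With the shifts known, what are the barriers themselves? In the calculation, one set of structures, the saddle point and the minima on both sides as optimised at B3LYP-D3(BJ)/def2-SVP, gives a barrier in electronic energy above the separated molecules in the gas phase of 13.5 kcal/mol at B3LYP-D3(BJ)/def2-SVP, 23.9 kcal/mol at B3LYP/def2-SVP, 18.6 kcal/mol at M06-2X/6-311+G(d,p), 18.7 kcal/mol at ωB97M-V/def2-TZVP, 16.6 kcal/mol at ωB97X-D/def2-SVP and 21.1 kcal/mol at ωB97X-D/def2-TZVP.

A barrier leaves one question open: how do the two sides of the step stand against each other in energy? The level of the geometry returns a -20.9 kcal/mol reaction energy at B3LYP-D3(BJ)/def2-SVP in the gas phase, in electronic energy, between the separate, relaxed molecules of the two sides. In the same order of levels, next stands a -12.5 kcal/mol reaction energy at B3LYP/def2-SVP//B3LYP-D3(BJ)/def2-SVP in the gas phase, in electronic energy, between the separate, relaxed molecules of the two sides. Then comes a -16.9 kcal/mol reaction energy at M06-2X/6-311+G(d,p)//B3LYP-D3(BJ)/def2-SVP in the gas phase, in electronic energy, between the separate, relaxed molecules of the two sides, and after it a -17.1 kcal/mol reaction energy at ωB97M-V/def2-TZVP//B3LYP-D3(BJ)/def2-SVP in the gas phase, in electronic energy, between the separate, relaxed molecules of the two sides. The pair with the shared name remains, and its first member brings a -20.4 kcal/mol reaction energy at ωB97X-D/def2-SVP//B3LYP-D3(BJ)/def2-SVP in the gas phase, in electronic energy, between the separate, relaxed molecules of the two sides. Its second member brings a -17.7 kcal/mol reaction energy at ωB97X-D/def2-TZVP//B3LYP-D3(BJ)/def2-SVP in the gas phase, in electronic energy, between the separate, relaxed molecules of the two sides.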